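Start with what sits where. The nitrone `C/[N+:1]([O-:9])=[CH:8]/c1ccc(Cl)cc1` has a methyl group on N1 and a para-chlorophenyl group on C8, and C8 also carries one hydrogen; N1 bears the formal plus charge, O9 the formal minus. The alkene `C1[CH:4]=[CH:6]1` is cyclopropene: C4 and C6 each carry one hydrogen, and both are bonded to the methylene carbon of the three-membered ring. The whole step as drawn: `C/[N+:1]([O-:9])=[CH:8]/c1ccc(Cl)cc1.C1[CH:4]=[CH:6]1>>C[N:1]1[O:9][C@H:6]2C[C@H:4]2[C@@H:8]1c1ccc(Cl)cc1`. The step drawn here, read from left to right, is a 1,3-dipolar cycloaddition of a nitrone to an alkene.

Bonds to keep straight: C8-C4 forms and O9-C6 forms. C8-N1 drops to a single bond, and C4-C6 drops to a single bond. In the product `C[N:1]1[O:9][C@H:6]2C[C@H:4]2[C@@H:8]1c1ccc(Cl)cc1` the formal charges are gone, and N1 carries the methyl group, O9 and C8. A new ring of five atoms runs N1, O9, C6, C4, C8, fused to the three-membered ring at C4 and C6. Note that C4, C6 and C8 are all drawn as stereocentres. At the saddle point the reacting atoms form a ring of five atoms, and the arrangement is endo: the methylene group points to the side of N1.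

One level serves throughout, B3LYP-D3(BJ)/def2-SVP, and the energies are electronic; the geometries are those optimised in the gas phase, and a solvent model enters by single-point energies on them; as its zero a barrier has the separated molecules. This step has a barrier of 5.3 kcal/mol in the gas phase and one of 6.6 kcal/mol in a conductor-like polarizable continuum model of toluene; that makes a shift of +1.3 kcal/mol. Among the steps counted for the class, 489 in all, the shift of the barrier has +1.6 kcal/mol as its median and +0.9 kcal/mol to +2.4 kcal/mol as the span of eight in ten; this step, itself counted, lies within that span. Where a further step of this class comes in, the barrier in the conductor-like model of toluene is estimated as the one in the gas phase plus 1.6 kcal/mol, in most cases within 0.8 kcal/mol (so far does the span reach from its median); the margin is as wide as the shift scatters in the class and says nothing of a model's accuracy. For the step at hand, 5.3 kcal/mol plus 1.6 kcal/mol gives 6.9 kcal/mol, beside 6.6 kcal/mol computed in the conductor-like model of toluene, so that 0.3 kcal/mol lies between the two, inside the margin; had nothing been added, 1.3 kcal/mol would lie between the two.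

How often such an estimate holds was counted on some computed cases of the class; for further cases it may hold less often.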